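Question: for the step `C[CH3:6].N[C:4](O)=[O:5]>>C[CH2:6][C:4](N)(O)[OH:5]`, which bonds change, and what barrier does the calculation give for it?

In ethane, `C[CH3:6]`, C6 bears a methyl group and three hydrogens, one of them H6, and the molecule has single bonds alone. In carbamic acid, `N[C:4](=[O:5])O`, C4 bears an amino group, a hydroxyl group and O5, which is joined to it by a double bond and has C4 as its sole neighbour. Both reactants are neutral. A class means here the same pattern of bonds that form, break or change their order, between the same elements; its members are steps of two public data sets, computed anew.

The step joins the two molecules and carries H6 from carbon to oxygen. The C6-H6 bond breaks. The new C6-C4 bond forms between a carbon of ethane and the carbonyl carbon of carbamic acid, and the new H6-O5 bond forms at the carbonyl oxygen. The C4-O5 bond drops to a single bond. Two bonds thus form and one breaks, and the four atoms C6, H6, O5 and C4 are all the atoms that take part in these changes. At the saddle point these reacting atoms form a ring of four atoms, which runs from C6 through H6, O5 and C4 back to C6. The methyl group, the amino group and the hydroxyl group of the reactants carry no label, and their bonds stay as drawn. In the product, `C[CH2:6][C:4](N)(O)[OH:5]`, C4 bears four single bonds: to the new ethyl group through C6, to the amino group, to the hydroxyl group it already had, and to O5, which now carries the former H6 as a new hydroxyl group.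

Counted from the separated molecules: electronic energies, gas phase, geometries from B3LYP-D3(BJ)/def2-SVP throughout. The barrier of this step: 84.5 kcal/mol at B3LYP/def2-SVP; 79.7 kcal/mol at B3LYP-D3(BJ)/def2-SVP; the move, -4.8 kcal/mol. That move has a median of -4.8 kcal/mol in its class (89 steps computed alike) and runs from -6.6 kcal/mol to -3.8 kcal/mol in eight of ten: this step lies inside that span. For a next step of this class computed alike: add the class's median to the barrier at B3LYP/def2-SVP and allow for 1.8 kcal/mol: in eight of ten or more of these steps the sum lay that near the barrier at B3LYP-D3(BJ)/def2-SVP. For this step the sum is 79.7 kcal/mol and the barrier at B3LYP-D3(BJ)/def2-SVP 79.7 kcal/mol: 0.0 kcal/mol apart, within the allowance; taken as it is, the barrier at B3LYP/def2-SVP misses that at B3LYP-D3(BJ)/def2-SVP by 4.8 kcal/mol; this step is itself among the 89 steps counted.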